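`c1ccc(-c2ccc(C[N:5]3CCN(c4cccc5c4OCCCO5)CC3)[nH]2)cc1.[CH3:6][Br:8]`

Student: When the bromomethane meets this substrate, what actually changes, and what does that change cost? The source is the neural network potential OrbMol v2.

Tutor: Let us hold on to one pointed question: when N5 and Br8 both share C6 at the transition state, how long are those two bonds, and how high is the barrier? We begin with the drawing: `c1ccc(-c2ccc(C[N:5]3CCN(c4cccc5c4OCCCO5)CC3)[nH]2)cc1.[CH3:6][Br:8]>>c1ccc(-c2ccc(C[N+:5]3([CH3:6])CCN(c4cccc5c4OCCCO5)CC3)[nH]2)cc1.[Br-:8]`.

Read left to right, it is a displacement of halide from an alkyl halide by a tertiary amine.

Look at the left side. The substrate, `c1ccc(-c2ccc(C[N:5]3CCN(c4cccc5c4OCCCO5)CC3)[nH]2)cc1`, contains a six-membered piperazine ring with two nitrogens. One of them, N5, is bonded to three carbons: two ring carbons and a methylene group. That methylene group joins a pyrrole ring, which bears a phenyl group. The other ring nitrogen carries a benzene ring fused to a seven-membered ring with two oxygens. In the bromomethane, `[CH3:6][Br:8]`, C6 carries three hydrogens and Br8.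

Now look at the right side. N5 is bonded to four carbons and has a formal positive charge, and Br8 stands alone as bromide. So one bond forms, N5-C6, and one breaks, C6-Br8.

Two reference lengths frame the picture: C6-Br8 at 1.94 Å at the reactant end of the path and N5-C6 at 1.50 Å at the product end of the path. What does the saddle point between them look like? Against those two values, the calculation has lengths of 2.02 Å for N5-C6 and 2.41 Å for C6-Br8 at the transition state. And what angle do the three reacting atoms make? The optimised structure has an angle N5-C6-Br8 of 170° at the transition state.

How far has each bond changed there? One note on terms: bond orders (Wiberg) and charges are from GFN2-xTB. The calculation assigns an N5-C6 bond order of 0.33 at the transition state and a C6-Br8 bond order of 0.61.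

Which partner gives electrons? The substrate has given up charge at the transition state, and the bromomethane has taken up charge at the transition state.

That leaves the cost. Read electronic energy, gas phase, counted from the complex of the two partners, unless said otherwise. For this step, the computed climb is a barrier that comes to 27.4 kcal/mol. Only one starting conformer was followed. The potential imitates ωB97M-V/def2-TZVPD.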